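`C/[N+:1]([O-:5])=[CH:2]/C1CC1.CCOC[C:8]#[CH:6]`

A methyl group sits on N1 of the nitrone `C/[N+:1]([O-:5])=[CH:2]/C1CC1`, a cyclopropyl group sits on C2, and O5 is bonded to N1. The partner is the terminal alkyne `CCOC[C:8]#[CH:6]`, in which an ethoxymethyl group stands on C8 and C6 at the chain end bears a hydrogen. The nitrone thus offers C2 and O5 as its two reacting ends, the alkyne offers C6 and C8, and these ends can pair in two ways. The substituted carbon at carbon path is drawn as `C/[N+:1]([O-:5])=[CH:2]/C1CC1.CCOC[C:8]#[CH:6]>>CCOC[C:8]1=[CH:6][O:5][N:1](C)[C@@H:2]1C1CC1`. On it C2-C8 forms and O5-C6 forms, which puts the ethoxymethyl-bearing carbon next to C2. The substituted carbon at oxygen path is drawn as `C/[N+:1]([O-:5])=[CH:2]/C1CC1.CCOC[C:8]#[CH:6]>>CCOC[C:8]1=[CH:6][C@@H:2](C2CC2)[N:1](C)[O:5]1`. On it C2-C6 forms and O5-C8 forms, which puts the same carbon next to O5. Two bonds form on each path. Both products are rings of five atoms holding N1, O5, C2, C6 and C8, with a double bond between C6 and C8.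

The forecaster reasoned that the ethoxymethyl and cyclopropyl groups would stand on adjacent termini in the substituted carbon at carbon path. It reasoned that this approach would meet resistance. The forecaster pictured the ethoxymethyl group near the small oxygen terminus on the other path, where it would meet little resistance. The forecaster argued that the ether oxygen would perturb the alkyne weakly. It reasoned that the terminal carbon would be directed toward the nitrone carbon, and that neither substituent would pull the other way. The forecaster expected that the substituted carbon at oxygen path would have the lower barrier. The forecaster judged that the gap would be of the size typical for a regiochemical preference of this kind.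

The level is ωB97M-V/def2-TZVP//B3LYP-D3(BJ)/def2-SVP in the gas phase, the energies are given in electronic energy and a barrier is counted from the separated molecules, unless something else is named. On the order of the two paths, the blind forecast that the substituted carbon at oxygen path would have the lower barrier holds: the barrier in electronic energy above the separated molecules at ωB97M-V/def2-TZVP//B3LYP-D3(BJ)/def2-SVP in the gas phase on the substituted carbon at carbon path, 14.2 kcal/mol, is higher than that on the substituted carbon at oxygen path, 12.5 kcal/mol. The blind forecast of 2.5 kcal/mol for the gap by which the substituted carbon at oxygen path would lie below the other, both barriers taken in electronic energy above the separated molecules at ωB97M-V/def2-TZVP//B3LYP-D3(BJ)/def2-SVP in the gas phase, came out 0.8 kcal/mol too large, which counts as a hit.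

What do the two saddle points look like? On each path the reacting atoms form a ring of five atoms there. Bond orders are Wiberg bond orders in the IAO basis, at B3LYP-D3(BJ)/def2-SVP. The optimised structure with C8 facing C2 shows lengths of 2.24 Å for C2-C8 and 2.05 Å for O5-C6 at the transition state of the substituted carbon at carbon path. There C2-C8 has made 31% of its change in bond order, and O5-C6 has made 32% of its change in bond order. Read as a pair, at the transition state of the substituted carbon at carbon path, O5-C6 and C2-C8 are about equally far along. The rival structure, with C6 facing C2, has lengths of 2.17 Å for C2-C6 and 2.15 Å for O5-C8 at the transition state of the substituted carbon at oxygen path. Here C2-C6 has made 35% of its change in bond order, and O5-C8 has made 28% of its change in bond order. As for the place of these structures along the reaction, the transition state is early in both paths.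

Set side by side, the substituted carbon at oxygen path is favoured over the substituted carbon at carbon path, of the paths computed. In figures, the barrier in electronic energy above the separated molecules at ωB97M-V/def2-TZVP//B3LYP-D3(BJ)/def2-SVP in the gas phase of the substituted carbon at carbon path lies 1.7 kcal/mol above that of the substituted carbon at oxygen path. A second pair of barriers stands beside these: the barrier in electronic energy above the separated molecules at B3LYP-D3(BJ)/def2-SVP in the gas phase on the substituted carbon at carbon path, 9.3 kcal/mol, is higher than that on the substituted carbon at oxygen path, 7.7 kcal/mol. For the two products, the reaction energy in electronic energy between the separate, relaxed molecules of the two sides at ωB97M-V/def2-TZVP//B3LYP-D3(BJ)/def2-SVP in the gas phase on the substituted carbon at oxygen path, -49.3 kcal/mol, is higher than that on the substituted carbon at carbon path, -50.5 kcal/mol.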